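`Br[c:7]1[cH:2][cH:8]o[cH:4]1.CC1(C)CC(C)(C)[C:5]1=[S:9]>>CC1(C)CC(C)(C)[C:5]12[C@H:8]1O[C@H:4]([C:7](Br)=[CH:2]1)[S:9]2`

`N#C[c:7]1[cH:2][cH:8]o[cH:4]1.CC1(C)CC(C)(C)[C:5]1=[S:9]>>CC1(C)CC(C)(C)[C:5]12[C@H:8]1O[C@H:4]([C:7](C#N)=[CH:2]1)[S:9]2`

Each of the two reactions drawn here, read from left to right, is a hetero-Diels-Alder reaction of a diene with a thiocarbonyl compound.

The single change between the two structures is the group on C7: a bromine atom in the bromo member, a cyano group in the cyano member. The rest of the two drawings is identical. Each diene is a furan, a five-membered ring of four carbons and one oxygen. Its ring runs from the oxygen through C4, C7, C2 and C8 back to the oxygen, so C4 and C8 are the two carbons bonded to oxygen, and they are the ends of the diene. The partner in both members is the same thiocarbonyl compound: a four-membered carbon ring with two methyl groups on each ring carbon beside the thiocarbonyl carbon. That carbon is C5, and its sulfur is S9. Two bonds form, C8-C5 and C4-S9, and none breaks outright. C5-S9 drops to a single bond, as do C7-C4 and C8-C2, while C2-C7 rises to a double bond. C7 takes part in neither new bond and stands next to C4, the carbon that gains the bond to S9; C8, the other carbon that gains a bond, lies beyond C2. Each product is a bridged bicycle: a new six-membered ring containing the sulfur, spanned by the oxygen as a one-atom bridge and joined in spiro fashion to the four-membered ring. The bromo or cyano group stays on C7, an alkene carbon in each product.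

Both members' barriers are counted from the separated molecules; a gap is called only where it is larger than 1.0 kcal/mol; both media use one set of geometries, optimised in the gas phase; every barrier below is an electronic energy at B3LYP-D3(BJ)/def2-SVP. In the gas phase the barrier is 14.3 kcal/mol for the bromo member and 15.9 kcal/mol for the cyano member; between the two lies a gap of 1.6 kcal/mol, the bromo member being the lower. In a conductor-like polarizable continuum model of toluene one finds a barrier of 14.5 kcal/mol for the bromo member and of 16.3 kcal/mol for the cyano member, a gap of 1.8 kcal/mol with the bromo member as the lower. With the change of medium the bromo member's barrier moves by +0.2 kcal/mol and the cyano member's by +0.4 kcal/mol; the gap between the two, counted as the cyano member's barrier less the bromo member's, changes from +1.6 kcal/mol to +1.8 kcal/mol, by 0.2 kcal/mol. Over 80 counted pairs, made of 107 reactions of this class, a gap moves by 0.2 kcal/mol in the median where a barrier moves by 0.4 kcal/mol (sizes alone), and by 0.4 kcal/mol or less in eight pairs of ten; taken over the 57 pairs whose gap is called in the gas phase: the same order in the conductor-like model of toluene in 57, the other order in none, too close to call in none; this pair is one of those counted. For a further pair of this class, the gap in the conductor-like model of toluene is usually found within 0.4 kcal/mol of the gap in the gas phase; a single barrier is another matter: its median move, 0.4 kcal/mol, is at least twice the gap's, 0.2 kcal/mol; none of these numbers says how accurate the continuum model is. For this pair the gap's move is 0.2 kcal/mol: within the 0.4 kcal/mol that covers eight cases of ten; the order of the two holds, with the bromo member the lower in the gas phase as in the conductor-like model of toluene.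

How often such an estimate holds was counted on some computed cases of the class; for further cases it may hold less often.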